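`C[C:4](=[O:6])[C:5](C(F)(F)F)=[C:8]=[O:3].C[C:10]#[CH:2]>>C[c:4]1[o:6][cH:2][c:10](C)[c:8](=[O:3])[c:5]1C(F)(F)F`

`COC(OC)[C:5](=[C:8]=[O:3])[C:4](C)=[O:6].C[C:10]#[CH:2]>>COC(OC)[c:5]1[c:8](=[O:3])[c:10](C)[cH:2][o:6][c:4]1C`

Taken from left to right as drawn, each of the two reactions is a [4+2] cycloaddition of an alpha-oxoketene with an alkyne to a 4H-pyran-4-one.

The trifluoromethyl member and the dimethoxymethyl member share one alkyne, propyne, with hydrogen on its terminal carbon C2 and a methyl group on its inner carbon C10. Each left-hand side also has the same alpha-oxoketene chain: C4 carries a methyl group and the carbonyl oxygen O6, and C5 links C4 to the ketene carbon C8, which bears O3. Each right-hand side is one molecule, a six-membered ring of O6, C2, C10, C8, C5 and C4, with O3 as the carbonyl oxygen on C8. Two bonds are new on the right-hand side, O6-C2 and C8-C10, and no bond is gone. C4-C5 rises to a double bond, while O6-C4 and C5-C8 each drop to a single bond. C2-C10, a triple bond on the left-hand side, is a double bond on the right-hand side. The one changed group is the substituent on C5: trifluoromethyl in the trifluoromethyl member, dimethoxymethyl in the dimethoxymethyl member. On both sides it sits on C5, an atom whose bonds to C4 and C8 change, and next to C8, one end of a new bond.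

Gas phase and electronic energy are common to the four reaction energies; both reaction energies are defined alike: the difference between the separate, relaxed molecules of the two sides, with the left-hand side subtracted; the same structures, those optimised at B3LYP-D3(BJ)/def2-SVP, are used at both levels; two reaction energies within 1.0 kcal/mol of each other are too close to call; otherwise the more negative one is named as the lower.

At M06-2X/def2-TZVP, -55.7 kcal/mol is computed as the reaction energy of the trifluoromethyl member, -56.9 kcal/mol as that of the dimethoxymethyl member, so that the dimethoxymethyl member lies 1.2 kcal/mol lower.

The trifluoromethyl member's reaction energy at ωB97M-V/def2-TZVP amounts to -55.1 kcal/mol, the dimethoxymethyl member's to -57.5 kcal/mol, so that the dimethoxymethyl member lies 2.4 kcal/mol lower.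

Subtracting the trifluoromethyl member's reaction energy from the dimethoxymethyl member's gives the energy of a formal exchange: the dimethoxymethyl member's reaction forwards, the trifluoromethyl member's backwards.

As the level changes, the trifluoromethyl member's reaction energy shifts by +0.6 kcal/mol, the dimethoxymethyl member's by -0.6 kcal/mol; the difference between the two changes by 1.2 kcal/mol, from -1.2 kcal/mol to -2.4 kcal/mol.

From 231 reactions of this class 335 pairs were formed and counted: by size, reaction energies shift by 0.5 kcal/mol in the median and differences change by 0.3 kcal/mol; eight in ten differences change by no more than 0.6 kcal/mol; a lower member is named at M06-2X/def2-TZVP in 215 pairs; at ωB97M-V/def2-TZVP that member stays lower in 203, gives way in none, and the call is too close in 12; this pair was itself counted for the class.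

In the case of one more pair from this class, the difference at ωB97M-V/def2-TZVP can be put equal to the one at M06-2X/def2-TZVP, a rule that is off by 0.6 kcal/mol or less eight times out of ten; of the 215 ranked pairs the ranking survives in 203; one reaction energy alone shifts by 0.5 kcal/mol in the median, more than the 0.3 kcal/mol of a difference but short of double; whether either level is right in itself, these counts do not say.

The rule, applied to this pair, misses by 1.2 kcal/mol, outside the 0.6 kcal/mol allowed; and the dimethoxymethyl member keeps the lower reaction energy from M06-2X/def2-TZVP to ωB97M-V/def2-TZVP.

How often such an estimate holds was counted on some computed cases of the class; for further cases it may hold less often.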